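How high is the barrier of this step, and what does its transition state look like?

Let us take it slowly, and begin with what the forecaster could see: the structures and the bonds that change, and none of the calculation's numbers. You can stand in the same place, so look at the drawing first. The step, as drawn, runs `C/[CH:3]=[CH:2]/[CH:5]=[CH:8]/Cl.FC[CH:4]=[O:1]>>C[C@H:3]1[CH:2]=[CH:5][C@@H:8](Cl)[C@H:4](CF)[O:1]1`. The step drawn here, read from left to right, is a hetero-Diels-Alder reaction of a diene with a heterodienophile. Partner A is `C/[CH:3]=[CH:2]/[CH:5]=[CH:8]/Cl`, which bears C2, C3, C5 and C8, and partner B is `[O:1]=[CH:4]CF`, which bears O1 and C4.

Now read the structures. In partner A the four-carbon chain runs C3, C2, C5, C8, with a methyl group on C3 and a chlorine on C8. Partner B has a carbon-oxygen double bond, and its carbon C4 carries a fluoromethyl group. C8-C4 forms and C3-O1 forms, so a six-membered ring closes through C3, C2, C5, C8, C4 and O1. The double bonds move as well: C5-C2 rises to a double bond, while C8-C5, C2-C3 and C4-O1 each drop to a single bond.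

From there the forecaster began to reason. It thought the carbonyl pi bond strong, and it judged the aldehyde a modest dienophile without a Lewis acid. The forecaster reasoned that joining two molecules would cost entropy, and it reasoned that the free energy would add this cost to the electronic barrier. The fluoromethyl group should help somewhat, and the methyl group should help too, though the chlorine should partly offset that. The forecaster concluded that the step would be demanding.

For the two new bonds, the forecaster expected an uneven motion. C4 should be the electrophilic end of the aldehyde, and C8 should be pushed toward it. O1 would be a poor partner at this stage, and it would close on C3 only once charge had moved. The forecaster expected C8-C4 to be well advanced at the transition state, and it expected C3-O1 to be clearly longer. Both bonds should still be far from their final lengths, and the forecaster judged the transition state central.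

Now we can open the calculation, and one convention comes along with it: what follows is free energy (harmonic, 1 atm) at ωB97M-V/def2-TZVP on geometries from B3LYP-D3(BJ)/def2-SVP in the gas phase, with each barrier counted from the separated molecules, wherever nothing else is named. For the climb from partner A and partner B, the calculation gives a 37.6 kcal/mol barrier at ωB97M-V/def2-TZVP//B3LYP-D3(BJ)/def2-SVP in the gas phase, in free energy (harmonic, 1 atm), above the separated molecules. The blind forecast of 37.0 kcal/mol for the barrier in free energy (harmonic, 1 atm) above the separated molecules at ωB97M-V/def2-TZVP//B3LYP-D3(BJ)/def2-SVP in the gas phase proved 0.6 kcal/mol too low, which counts as a hit. The whole step comes to a -10.4 kcal/mol reaction energy at ωB97M-V/def2-TZVP//B3LYP-D3(BJ)/def2-SVP in the gas phase, in free energy (harmonic, 1 atm), between the separate, relaxed molecules of the two sides.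

Next, the path between the two ends. Along the path the bonds change in one stage. The new carbon-carbon bond stands at a C8-C4 distance of 2.08 Å at the transition state. The forecast of 2.08 Å for C8-C4 proved exactly right, which counts as a hit. Its carbon-oxygen partner stands at a C3-O1 distance of 2.03 Å. The forecast of 2.35 Å for C3-O1 proved 0.32 Å too long. For comparison, the finished ring has a C8-C4 distance of 1.55 Å at the product end of the path and a C3-O1 distance of 1.43 Å.

Distances are one measure of the bonds, and there is a second one to look at: by bond order is meant the Wiberg bond order in the IAO basis, by charge the IAO charge, at B3LYP-D3(BJ)/def2-SVP. C8-C4 stands at 45% of its change in bond order at the transition state, and C3-O1 stands at 35% of its change in bond order. The two forming bonds have made 40% of their change in bond order on average, and the optimised structure has a synchronicity of 0.88 at the transition state. Along the chain of partner A you find a bond order of 1.44 for C5-C2 at the transition state, a bond order of 1.39 for C8-C5 and a bond order of 1.41 for C2-C3. The carbonyl of partner B shows a bond order of 1.46 for C4-O1. Charge moves between the molecules as well: partner A has given up 0.22 e of charge at the transition state, and partner B has taken up 0.22 e of charge at the transition state.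

On the look of the transition state as a whole, the blind forecast that the transition state would be central holds: this is a central transition state.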